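Seeing `CC(=O)C[S:9]C.C1CC1[CH2:5][Cl:4]>>CC(=O)C[S@+:9](C)[CH2:5]C1CC1.[Cl-:4]`, the forecaster pictured S9 attacking C5 from the side opposite Cl4.

As drawn, from left to right, this step is a bimolecular alkylation of a sulfide by an alkyl halide to a sulfonium salt.

Partner A is `C[S:9]CC(C)=O`, which bears S9, and partner B is `[Cl:4][CH2:5]C1CC1`, which bears Cl4 and C5. S9 carries a methyl group and a methylene that leads to a ketone carbonyl. Partner B carries a three-membered ring. C5 is a methylene joining that ring to Cl4. S9-C5 forms and C5-Cl4 breaks in the same step.

How hard should this attack be? The forecaster reasoned that the ketone methylene would withdraw the sulfur lone pairs somewhat. It concluded that the sulfide should be a soft nucleophile of moderate strength. The forecaster judged the primary carbon C5 open to attack from behind. The forecaster reasoned that the small ring would give too little help to a cationic centre for the chloride to leave on its own. The forecaster argued that a polar continuum should ease the emerging ion pair; it still expected the loss of the carbon-chlorine bond to a weakly bound sulfonium to be an uphill, charge-forming process. From these points the forecaster inferred a figure for the barrier above the neutral encounter complex.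

What should the transition state look like? The forecaster reasoned that charged products from neutral partners would make the step endergonic. It concluded that the transition state should be shifted toward the product side. The carbon-chlorine bond should be well stretched there. The sulfur-carbon bond should be fairly short already. The forecaster inferred a distance for each of the two bonds from that picture. The forecaster concluded that the transition state should be late.

How high is the climb? What follows is free energy (harmonic, 1 atm) at B3LYP-D3(BJ)/ma-def2-SVP (with p functions on hydrogen) in a conductor-like polarizable continuum model of acetonitrile wherever nothing else is named, with each barrier counted from the complex of the two partners; the geometries were optimised in that medium too. The calculation gives a barrier in free energy (harmonic, 1 atm) above the complex of the two partners at B3LYP-D3(BJ)/ma-def2-SVP (with p functions on hydrogen) in a conductor-like polarizable continuum model of acetonitrile that comes to 15.9 kcal/mol. The blind forecast of 25.0 kcal/mol for the barrier in free energy (harmonic, 1 atm) above the complex of the two partners at B3LYP-D3(BJ)/ma-def2-SVP (with p functions on hydrogen) in a conductor-like polarizable continuum model of acetonitrile lies 9.1 kcal/mol over the calculated value.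

And the balance of the whole step? The step carries a -2.0 kcal/mol reaction energy in free energy (harmonic, 1 atm) between the minima at the two ends of the path at B3LYP-D3(BJ)/ma-def2-SVP (with p functions on hydrogen) in a conductor-like polarizable continuum model of acetonitrile.

Which orbital pair lies closest? The frontier levels of the partners stand at a gap of 6.5 eV from the HOMO of partner A to the LUMO of partner B in one direction and a gap of 6.7 eV from the HOMO of partner B to the LUMO of partner A in the other.

Where does the sulfur stand at the saddle point? The sulfonium bond offers a yardstick in S9-C5 measuring 1.85 Å at the product end of the path. The optimised structure has S9-C5 measuring 2.60 Å at the transition state. The forecast of 2.35 Å for S9-C5 is 0.25 Å shorter than the calculated value.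

And the chlorine? The partner enters with C5-Cl4 measuring 1.85 Å at the reactant end of the path. Against that stands C5-Cl4 measuring 2.58 Å at the transition state. The forecast of 2.45 Å for C5-Cl4 is 0.13 Å shorter than the calculated value and counts as a hit.

How do the three reacting atoms line up? The saddle structure has an angle S9-C5-Cl4 of 154° at the transition state.

Where has the charge gone? The charges are IAO charges and the bond orders are of Wiberg's kind, in the IAO basis. Partner A has given up 0.24 e of charge at the transition state, and partner B has taken up 0.24 e of charge at the transition state. The path opens with -0.20 e on Cl4 at the reactant end of the path and moves on to -0.76 e on Cl4 at the transition state. On the other side stand 0.08 e on S9 at the reactant end of the path and then 0.25 e on S9 at the transition state.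

How far have the two bonds come? The saddle structure carries an S9-C5 bond order of 0.30 and a C5-Cl4 bond order of 0.30. S9-C5 stands at 32% of its change in bond order, and C5-Cl4 stands at 69% of its change in bond order. At the transition state, C5-Cl4 is further along than S9-C5. Along the path C5-Cl4 changes before S9-C5, and along the path the bonds change in one stage. On average the two forming and breaking bonds stand at 51% of their change in bond order at the transition state, with a synchronicity of 0.64 at the transition state. The blind forecast that the transition state would be late does not hold: this is a central transition state. On the same geometries the more reliable ωB97M-V/def2-TZVP puts this step's barrier 9.3 kcal/mol higher than B3LYP-D3(BJ)/ma-def2-SVP does.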